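Let us put the two molecules on the board, `[SiH3:3][CH2:1]/[CH:8]=[CH:2]/c1ccccc1` and `[SiH3:3][CH2:1]/[CH:8]=[CH:2]/Cl`, and read them before anything else. In each, a silyl group sits on the methylene carbon C1, C1 is joined to C8, and C8 carries a double bond to C2. The labelled step for the phenyl member is `c1ccc(/[CH:2]=[CH:8]/[CH2:1][SiH3:3])cc1>>c1ccc([C@H:2]([SiH3:3])[CH:8]=[CH2:1])cc1`, and the chloro member has the same atom numbers: `Cl/[CH:2]=[CH:8]/[CH2:1][SiH3:3]>>Cl[C@@H:2]([SiH3:3])[CH:8]=[CH2:1]`. Si3 moves from C1 to C2. Si3-C2 forms, Si3-C1 breaks, C1-C8 rises to a double bond, and C8-C2 drops to a single bond. The one change between the two members is the group on C2: a phenyl ring in one, a chlorine atom in the other. That group stands directly on an atom that gains a bond to silicon, and C8 lies between it and C1, the atom that loses one.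

What does that swap do to the height of the barrier? How far has each silicon-carbon bond come at the saddle point, what charge sits on the two end carbons, and where does each step end?

We start with the energies. Unless something else is named, an energy here is an electronic energy at ωB97M-V/def2-TZVP on geometries from B3LYP-D3(BJ)/def2-SVP in the gas phase, and a barrier is counted from the reactant at its lowest located minimum. Setting the two members side by side, from the phenyl member to the chloro member the barrier in electronic energy above the reactant at its lowest located minimum at ωB97M-V/def2-TZVP//B3LYP-D3(BJ)/def2-SVP in the gas phase goes up by 2.6 kcal/mol, from 47.3 kcal/mol to 49.9 kcal/mol.

Now we look inside each saddle point, with charges and bond orders in hand: the charges are IAO charges and the bond orders are of Wiberg's kind, in the IAO basis, at B3LYP-D3(BJ)/def2-SVP. The changed group sits on C2, and the bond arriving at that carbon is Si3-C2. Its partner on the board is Si3-C1. How do these two stand within each member? In the phenyl structure, Si3-C1 is further along than Si3-C2 at the transition state of the phenyl member. For the other structure we ask the same thing, and Si3-C1 is further along than Si3-C2 at the transition state of the chloro member. As for the place of the saddle point along the path, the transition state is central in both members. Side by side, the two members are about the same in the mean share of their change in bond order that the two forming and breaking bonds have made, the charge on Si3 and the synchronicity, all at the transition state.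

We turn to the carbons, beginning with the one that bears the changed group. In the calculation, the charge on C2 at the transition state of the chloro member, -0.31 e, is more negative than that at the transition state of the phenyl member, -0.27 e. At the carbon that Si3 is leaving, the charge on C1 at the transition state of the chloro member, -0.44 e, is more negative than that at the transition state of the phenyl member, -0.41 e.

Where does each step end? The reaction energy in electronic energy between the separate, relaxed molecules of the two sides at ωB97M-V/def2-TZVP//B3LYP-D3(BJ)/def2-SVP in the gas phase for the chloro member, 2.4 kcal/mol, is lower than that for the phenyl member, 4.4 kcal/mol.

One pair of barriers remains for the board, and we leave it to the room to set it beside the pair we began with: the barrier in electronic energy above the reactant at its lowest located minimum at B3LYP-D3(BJ)/def2-SVP in the gas phase for the chloro member, 52.1 kcal/mol, is higher than that for the phenyl member, 48.2 kcal/mol.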